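A: Read the left side of `CCC(=O)c1cc[c:4](-[c:7]2[n:8][o:1][c:9](=O)[o:2]2)s1>>CCC(=O)c1cc[c:4]([N:8]=[C:7]=[O:2])s1.O=[C:9]=[O:1]` group by group. C4 is a thiophene carbon beside the ring sulfur, and the other carbon beside that sulfur bears an ethyl ketone. C4 carries C7. The second ring is five-membered, with two carbons, one nitrogen and two oxygens. C7 bears N8 and O2. N8 is bound to O1, and O1 and O2 both sit on C9, which also bears a carbonyl oxygen.

B: And the right side?

A: There C4 carries N8, N8 is joined to C7, and C7 is joined to O2. C9 and O1 stand in carbon dioxide. The step drawn here, read from left to right, is a loss of carbon dioxide from a dioxazolone to an isocyanate (the Lossen type). C4-N8 forms. C4-C7, N8-O1 and C9-O2 break.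

B: What should happen, judging from the structures alone?

A: The forecaster reasoned that N8-O1 was the weakest bond of the ring. It expected that bond to be well stretched at the saddle point, with C9-O2 still largely intact. N8-O1 should change ahead of C9-O2.

B: And the shift of C4 from C7 to N8?

A: The forecaster expected that migration to be partial at the saddle point, with carbon dioxide lost only behind it. The transition state should sit roughly midway. The forecaster concluded that the path would run in two stages through its single saddle point.

B: And the height of the barrier?

A: The forecaster reasoned that the thiophene group would migrate readily toward an electron-poor nitrogen. It argued that opening the ring would cost energy before the release of carbon dioxide paid it back.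

B: Now the calculation. On what terms do we read it?

A: Energies are given in electronic energy at B3LYP-D3(BJ)/def2-SVP in the gas phase and a barrier is counted from the minimum at the reactant end of the path, unless something else is named. By bond order is meant the Wiberg bond order in the IAO basis, by charge the IAO charge.

B: Where do C9-O2 and N8-O1 stand on the climb?

A: 24% of the way along the stretch of the path in which the bonds change, the electronic energy at B3LYP-D3(BJ)/def2-SVP in the gas phase lies 36.4 kcal/mol above the minimum at the reactant end of the path; C4-N8 measures 2.24 Å (bond order 0.07), C4-C7 measures 1.49 Å (0.96), N8-O1 measures 1.74 Å (0.62), C9-O2 measures 1.94 Å (0.38). The forecast that C9-O2 would still be largely intact at the saddle point does not hold: that bond is already well stretched on the climb.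

B: Where does the transition state lie?

A: 35% of the stretch of the path in which the bonds change lies before the transition state. Concerning its position, the blind forecast that the transition state would be central holds: judged by how far the bond changes have come at the transition state, 44% on average (under 40% early, over 60% late), the transition state is central; the per cent of the stretch says where it lies on the way, which is another measure.

B: How high is it?

A: The calculation finds a barrier that comes to 43.7 kcal/mol in electronic energy above the minimum at the reactant end of the path at ωB97M-V/def2-TZVP//B3LYP-D3(BJ)/def2-SVP in the gas phase. The path itself has a barrier that comes to 40.7 kcal/mol in electronic energy above the minimum at the reactant end of the path at B3LYP-D3(BJ)/def2-SVP in the gas phase. The blind forecast of 32.0 kcal/mol for the barrier in electronic energy above the minimum at the reactant end of the path at B3LYP-D3(BJ)/def2-SVP in the gas phase turned out 8.7 kcal/mol too low.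

B: Do the bonds change together or one after the other?

A: Along the path C4-N8 lags behind C9-O2, and along the path N8-O1 changes before C4-C7. The forecast that the loss of carbon dioxide would trail the migration therefore does not hold. For the sequence within the ring, the blind forecast that N8-O1 would change before C9-O2 along the path has the numbers leaning against it: on the climb they put C9-O2 ahead, though not by enough on every measure for a firm call. On the shape of the path, the forecast that the path would run in two stages does not hold: along the path the bonds change in one stage.

B: Where do C4-N8 and C4-C7 stand at the close of the stretch?

A: 100% of the way along the stretch of the path in which the bonds change, the electronic energy at B3LYP-D3(BJ)/def2-SVP in the gas phase lies 15.7 kcal/mol below the minimum at the reactant end of the path; C4-N8 measures 1.42 Å (bond order 0.97), C4-C7 measures 2.04 Å (0.08), N8-O1 measures 2.73 Å (0.00), C9-O2 measures 2.59 Å (0.01). At 100% of that stretch the path is not yet at its end: the energy there lies 28.7 kcal/mol above the minimum at the product end of the path. The step has a reaction energy that comes to -44.4 kcal/mol in electronic energy between the minima at the two ends of the path at B3LYP-D3(BJ)/def2-SVP in the gas phase.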